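Which bonds change between the two sides of `COc1cccc(-[c:1]2[n:2][n:6][n:8](C)[n:4]2)c1>>COc1cccc([C:1]#[N+:4][N-:8]C)c1.[N:2]#[N:6]`, and what sits at the reacting atoms? C1 carries an aryl ring with a methoxy group in the meta position, and N8 carries a methyl group. The step drawn here, read from left to right, is a loss of dinitrogen from a 2-substituted tetrazole to a nitrile imine. The reactant `COc1cccc(-[c:1]2[n:2][n:6][n:8](C)[n:4]2)c1` holds a five-membered ring of one carbon and four nitrogen atoms. Round that ring the atoms run C1, N2, N6, N8, N4, and N4 is bonded back to C1. Two bonds of the ring break: C1-N2 and N8-N6. N2 and N6, the two atoms between these breaks, make up the product `[N:2]#[N:6]`, in which N6-N2 is a triple bond. The other product, `C[N-:8][N+:4]#[C:1]c1cccc(OC)c1`, is an open chain of C1, N4 and N8, drawn with a triple bond at C1-N4, a formal positive charge on N4 and a formal negative charge on N8. C1 has two neighbours on the product side, the aryl carbon and N4. N8 also has two, N4 and the methyl carbon. On the product side, no pair of atoms is bonded that was unbonded in the reactant.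

Reaction energies are differences between the separate, relaxed molecules of the two sides; the geometries come from B3LYP-D3(BJ)/def2-SVP and stay the same at both levels; the comparison is of electronic energies in the gas phase. This step's reaction energy reads 24.7 kcal/mol at B3LYP/def2-SVP and 28.5 kcal/mol at B3LYP-D3(BJ)/def2-SVP; that is a shift of +3.8 kcal/mol. In this class, with 274 steps counted, the median shift is +3.6 kcal/mol, with eight of ten between +2.9 kcal/mol and +4.3 kcal/mol; among those counted, this step lies inside that span. As to a further step of the class, the class's rule gives that step's reaction energy at B3LYP-D3(BJ)/def2-SVP as the one at B3LYP/def2-SVP plus 3.6 kcal/mol, with a margin of 0.7 kcal/mol, that span's farthest reach from its median; it is the shift's spread that the margin measures: how near either level comes to the true value is another matter. Applied to this step, the rule turns 24.7 kcal/mol into 28.3 kcal/mol (plus 3.6 kcal/mol); the value computed at B3LYP-D3(BJ)/def2-SVP is 28.5 kcal/mol, 0.2 kcal/mol away, inside the margin.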